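`CC(C)(C)[C:3]1=[CH:5][C@:1]2(C(F)(F)F)[C:6](=O)[O:11][C@H:7]1[CH:8]=[CH:2]2>>O=[C:6]=[O:11].CC(C)(C)[c:3]1[cH:7][cH:8][cH:2][c:1](C(F)(F)F)[cH:5]1`

`O=[C:6]1[O:11][C@@H:7]2[CH:8]=[CH:2][C@@:1]1(C(F)(F)F)[CH:5]=[C:3]2Br>>O=[C:6]=[O:11].FC(F)(F)[c:1]1[cH:2][cH:8][cH:7][c:3](Br)[cH:5]1`

The pair shown is made of two reactions of a single class: each time, from left to right as drawn, a retro-Diels-Alder loss of carbon dioxide from the bicyclic adduct of a 2-pyrone and an alkyne.

The tert-butyl member and the bromo member share one skeleton on the left-hand side: a single bicyclic molecule with bridgehead atoms C1 and C7, linked by three bridges of two atoms each, namely C2 and C8, C5 and C3, and C6 and O11. C1 carries a trifluoromethyl group, C6 a carbonyl oxygen, and C2-C8 and C5-C3 are drawn as double bonds. The right-hand side of each reaction holds two molecules: carbon dioxide, made up of C6, O11 and the carbonyl oxygen, and a benzene ring built from C1, C2, C8, C7, C3 and C5. Two bonds break: C1-C6 and C7-O11. No new bond joins atoms that were apart on the left-hand side. O11-C6 rises to a double bond. In the ring, C1-C2, C1-C5, C8-C7 and C7-C3 gain double-bond character, while C2-C8 and C5-C3 lose double-bond character. The one changed group stands on C3: a tert-butyl group in the tert-butyl member, a bromine atom in the bromo member. On the left-hand side C3 is a bridge atom bonded to C7, so the group sits next to an atom that loses a bond; C5 lies between C3 and C1, the other bridgehead that loses one. On the right-hand side the group is a substituent of the benzene ring at C3, next to C7 and meta to C1.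

The structures of reactants and products were optimised once, at B3LYP-D3(BJ)/def2-SVP, and their harmonic frequencies come from that level too; both reaction energies are defined alike: the difference between the separate, relaxed molecules of the two sides, with the left-hand side subtracted; lower means further towards the negative; at 1.0 kcal/mol or less apart, two reaction energies are too close to call; what is compared throughout is the reaction energy at B3LYP-D3(BJ)/def2-SVP in the gas phase; zero-point correction means adding, for each molecule, the energy that its harmonic vibrations keep at absolute zero.

Taken in electronic energy, the reaction energy is -46.5 kcal/mol in the tert-butyl member's case and -50.7 kcal/mol in the bromo member's; the bromo member's reaction energy is the lower of the two, by 4.2 kcal/mol.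

In the zero-point-corrected energy the reaction energy of the tert-butyl member is -48.1 kcal/mol and that of the bromo member -52.5 kcal/mol: the bromo member is lower in reaction energy by 4.4 kcal/mol.

The difference, the bromo member's reaction energy less the tert-butyl member's, is itself a reaction energy: that of a formal exchange, the bromo member's reaction run forwards and the tert-butyl member's run backwards.

As the kind of energy changes, the tert-butyl member's reaction energy shifts by -1.6 kcal/mol, the bromo member's by -1.8 kcal/mol: the difference goes from -4.2 kcal/mol to -4.4 kcal/mol, a change of 0.2 kcal/mol.

For this class the count runs over 329 pairs, which draw on 247 reactions: the median sizes are 1.8 kcal/mol for the shift of a reaction energy and 0.1 kcal/mol for the change of a difference; in eight pairs out of ten the change stays at 0.2 kcal/mol or less; 250 pairs can be ranked in electronic energy, and in the zero-point-corrected energy the ranking is unchanged in 243, reversed in none and lost, as too close, in 7; this pair was itself counted for the class.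

Given a further pair from this class, no correction is applied: the difference in electronic energy is taken over in the zero-point-corrected energy, and eight times out of ten that misses by 0.2 kcal/mol or less; the ranking is kept in 243 of 250 ranked pairs; one reaction energy alone shifts by 1.8 kcal/mol in the median, at least double the 0.1 kcal/mol of a difference; what is measured is the change of the kind of energy, not the error of the harmonic treatment.

Held against that rule, this pair's difference changes by 0.2 kcal/mol, within the rule's 0.2 kcal/mol; in electronic energy as in the zero-point-corrected energy, the lower reaction energy belongs to the bromo member.

How often such an estimate holds was counted on some computed cases of the class; for further cases it may hold less often.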